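Start with me at the reactant end of the path, with `C[S@@:7](=[O:4])[C@:5](C)(C=O)[CH3:1]` on the board. Read off what is joined to what. S7 carries a methyl group, is double-bonded to O4 and is bonded to C5. C5 is bonded to S7, to C1, to a second methyl carbon and to the carbon of an aldehyde group. C1 is itself a methyl carbon, and H1 is one of its hydrogens.

Now you need the whole reaction as drawn: `C[S@@:7](=[O:4])[C@:5](C)(C=O)[CH3:1]>>C[S:7][OH:4].C[C:5](C=O)=[CH2:1]`. The step drawn here, read from left to right, is a sulfoxide syn elimination.

Compare the two sides. On the right, the former H1 is bonded to O4, O4 is bonded to S7, and S7 still holds its methyl group. In the other molecule, C1 and C5 are joined by a double bond, and C5 keeps the aldehyde group and the second methyl group. So H1-O4 forms, H1-C1 breaks and C5-S7 breaks, C1-C5 rises to a double bond, and O4-S7 drops to a single bond. Two things stay open for you at this stage: where the transition state lies, and whether the bonds change together or one after the other.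

You need two conventions for the walk along the path. Barriers are counted from the minimum at the reactant end of the path; unless something else is named they are given in electronic energy, in the gas phase, at B3LYP-D3(BJ)/def2-SVP. Bond orders are Wiberg bond orders in the IAO basis and charges are IAO charges.

Keep your eye on H1-C1, H1-O4 and C5-S7. 50% into the stretch of the path in which the bonds change, the electronic energy at B3LYP-D3(BJ)/def2-SVP in the gas phase stands at 12.3 kcal/mol above the minimum at the reactant end of the path; H1-O4 is 1.68 Å long (bond order 0.13), H1-C1 is 1.14 Å long (0.79), C5-S7 is 2.51 Å long (0.40).

And the transition state, where does it lie? The transition state comes at 66% of the stretch of the path in which the bonds change. The climb to it is a barrier of 15.5 kcal/mol in electronic energy above the minimum at the reactant end of the path at B3LYP-D3(BJ)/def2-SVP in the gas phase. Beside it stands a barrier of 30.3 kcal/mol in electronic energy above the minimum at the reactant end of the path at ωB97M-V/def2-TZVP//B3LYP-D3(BJ)/def2-SVP in the gas phase.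

How far has the change in bond order come at that point? The three forming and breaking bonds have made 52% of their change in bond order at the transition state, on average: by that measure (under 40% early, over 60% late) it is central; where it lies on the way, in per cent of the stretch, is another measure. The transition state in the calculation is s-cis: the non-reacting carbonyl group on C5 has its oxygen on the same side of its bond to C5 as the forming double bond C1-C5.

Do H1-C1 and H1-O4 change together or one after the other? Along the path H1-C1 and H1-O4 change together.

And where does C5-S7 stand at the transition state? C5-S7 is further along than H1-O4 at the transition state. The path has a single stage.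

Now look again at H1-O4, H1-C1 and C5-S7. 99% into the stretch of the path in which the bonds change, the electronic energy at B3LYP-D3(BJ)/def2-SVP in the gas phase stands at 2.9 kcal/mol above the minimum at the reactant end of the path; H1-O4 is 0.99 Å long (bond order 0.78), H1-C1 is 1.85 Å long (0.08), C5-S7 is 2.86 Å long (0.05). At 99% of that stretch the path is not yet at its end: the energy there lies 3.3 kcal/mol above the minimum at the product end of the path. The step as a whole has a reaction energy in electronic energy between the minima at the two ends of the path at B3LYP-D3(BJ)/def2-SVP in the gas phase that comes to -0.4 kcal/mol. Oxidised sulfur needs a larger basis than def2-SVP. On the same geometries the more reliable ωB97M-V/def2-TZVP gives this step a reaction energy of +9.2 kcal/mol. In electronic energy the step is therefore uphill, not downhill.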